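`CO[B:8](OC)[CH2:6][C:4](c1ccco1)=[O:5]`

Before anything moves, what do the structures show? Boron B8 carries two methoxy groups and is bonded to the methylene carbon C6. C6 is joined to the carbonyl carbon C4, and C4 bears the carbonyl oxygen O5 and a furyl ring. Drawn with its labels, the step is `CO[B:8](OC)[CH2:6][C:4](c1ccco1)=[O:5]>>CO[B:8](OC)[O:5][C:4](c1ccco1)=[CH2:6]`. The step drawn here, read from left to right, is a 1,3-shift of boron from carbon to oxygen in an alpha-boryl ketone. Which bonds have to change? The B8-O5 bond forms and the B8-C6 bond breaks, while C6-C4 rises to a double bond and C4-O5 drops to a single bond.

What could one expect from these structures alone? The forecaster pictured the empty orbital on boron accepting a lone pair from O5. The forecaster judged electrophilic boron and the nucleophilic carbonyl oxygen to be well matched. It reasoned that lone pairs on the methoxy oxygens would lower the Lewis acidity of boron and raise the barrier somewhat. The forecaster expected a barrier tempered by that match. The forecaster argued that a boron-oxygen bond should be considerably stronger than a boron-carbon bond. It reasoned that this gain would outweigh the trade of a carbonyl pi bond for a weaker carbon-carbon pi bond. The oxygen-bound isomer should therefore lie clearly below the carbon-bound one, in a moderately exothermic step.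

Before any height can be quoted, it has to be clear what kind of number it will be. Here the level is ωB97M-V/def2-TZVP//B3LYP-D3(BJ)/def2-SVP in the gas phase, energies are told in electronic energy and a barrier is measured from the reactant at its lowest located minimum, save where something else is named. How high, then, is the climb? The climb comes to a 25.3 kcal/mol barrier at ωB97M-V/def2-TZVP//B3LYP-D3(BJ)/def2-SVP in the gas phase, in electronic energy, above the reactant at its lowest located minimum. The blind forecast of 24.0 kcal/mol for the barrier in electronic energy above the reactant at its lowest located minimum at ωB97M-V/def2-TZVP//B3LYP-D3(BJ)/def2-SVP in the gas phase proved 1.3 kcal/mol too low, which counts as a hit.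

A sceptic asks next how much of that height belongs to the choice of method. The same structures can be taken to other levels. Keeping the structures of the saddle point and of the minima on both sides as B3LYP-D3(BJ)/def2-SVP gave them, the barrier in electronic energy above the reactant at its lowest located minimum in the gas phase is 27.0 kcal/mol at B3LYP-D3(BJ)/def2-SVP, 27.4 kcal/mol at B3LYP/6-31G(d), 26.3 kcal/mol at M06-2X/6-311+G(d,p), 24.3 kcal/mol at PBE0-D3(BJ)/def2-SVP and 25.3 kcal/mol at ωB97M-V/def2-TZVP. Each shift deserves a look of its own. In electronic energy in the gas phase, the change from B3LYP-D3(BJ)/def2-SVP to B3LYP/6-31G(d)//B3LYP-D3(BJ)/def2-SVP moves the barrier, counted from the reactant at its lowest located minimum, by 0.4 kcal/mol: the two values count as about the same. Next, in electronic energy in the gas phase, the change from B3LYP-D3(BJ)/def2-SVP to M06-2X/6-311+G(d,p)//B3LYP-D3(BJ)/def2-SVP moves the barrier, counted from the reactant at its lowest located minimum, by 0.7 kcal/mol: the two values count as about the same. For the third comparison, in electronic energy in the gas phase, the change from B3LYP-D3(BJ)/def2-SVP to PBE0-D3(BJ)/def2-SVP//B3LYP-D3(BJ)/def2-SVP lowers the barrier, counted from the reactant at its lowest located minimum, by 2.7 kcal/mol.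

What does a surrounding continuum do to the barrier? With acetonitrile, the barrier, counted from the reactant at its lowest located minimum, falls by 1.5 kcal/mol on the way from the gas phase into a conductor-like polarizable continuum model of acetonitrile, at B3LYP-D3(BJ)/def2-SVP, in electronic energy. Again for acetonitrile, the barrier, counted from the reactant at its lowest located minimum, falls by 1.6 kcal/mol on the way from the gas phase into the SMD (solvation model based on density) continuum model of acetonitrile, at B3LYP-D3(BJ)/def2-SVP, in electronic energy. Toluene is the other solvent on hand, and the barrier, counted from the reactant at its lowest located minimum, moves by 0.7 kcal/mol on the way from the gas phase into a conductor-like polarizable continuum model of toluene, at B3LYP-D3(BJ)/def2-SVP, in electronic energy: the two values count as about the same. For the second toluene model, the barrier, counted from the reactant at its lowest located minimum, moves by 0.6 kcal/mol on the way from the gas phase into the SMD (solvation model based on density) continuum model of toluene, at B3LYP-D3(BJ)/def2-SVP, in electronic energy: the two values count as about the same.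

One thing is still open: where does the step lead, and how far does it go? The path shows a reaction energy of -9.3 kcal/mol at B3LYP-D3(BJ)/def2-SVP in the gas phase, in electronic energy, between the minima at the two ends of the path. The step yields a reaction energy of -8.7 kcal/mol at ωB97M-V/def2-TZVP//B3LYP-D3(BJ)/def2-SVP in the gas phase, in electronic energy, between the minima at the two ends of the path. The calculation finds a reaction energy of -10.1 kcal/mol at ωB97M-V/def2-TZVP//B3LYP-D3(BJ)/def2-SVP in the gas phase, in electronic energy, between the reactant and the product, each at its lowest located minimum. The blind forecast of -14.0 kcal/mol for the reaction energy in electronic energy between the reactant and the product, each at its lowest located minimum at ωB97M-V/def2-TZVP//B3LYP-D3(BJ)/def2-SVP in the gas phase proved 3.9 kcal/mol too low.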